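`COC(=O)[C:4](S(C)(=O)=O)=[N+:1]=[N-:9].c1coc(C[C:2]#[CH:5])n1`

Five atoms make up the ring in which the bonds change: C4, N1 and N9 come from one molecule, C2 and C5 from the other. The reaction as drawn is `COC(=O)[C:4](S(C)(=O)=O)=[N+:1]=[N-:9].c1coc(C[C:2]#[CH:5])n1>>COC(=O)[C@@:4]1(S(C)(=O)=O)[N:1]=[N:9][CH:5]=[C:2]1Cc1ncco1`. As drawn, from left to right, this step is a 1,3-dipolar cycloaddition of a diazo compound to an alkyne.

In the diazo compound, C4 carries the ester group and the methylsulfonyl group. It is doubly bonded to N1, which is doubly bonded to N9; N1 bears the formal positive charge and N9 the formal negative one. In the alkyne, C2 and C5 share a triple bond. C5 carries a hydrogen, and C2 carries a methylene group that links it to a five-membered ring holding one oxygen and one nitrogen. That ring is drawn alike on both sides.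

Two bonds form, C4-C2 and N9-C5, and these two close the new ring. C4-N1 drops to a single bond. C2-C5, a triple bond in the alkyne, is drawn double in the product. In the product, C4 is bonded to N1, C2, the ester group and the methylsulfonyl group. N1 and N9 are joined by a double bond and carry no formal charge. C5 still carries its hydrogen, and C2 still carries the methylene group.

Now to the path itself. The level is B3LYP-D3(BJ)/def2-SVP in the gas phase and the energies are given in electronic energy, unless something else is named; a barrier is counted from the complex of the two partners. By bond order is meant the Wiberg bond order in the IAO basis.

Where do C4 and C2 stand, and N9 and C5, close to the start of the stretch in which the bonds change? On the computed path, at 1% of the stretch of the path in which the bonds change the electronic energy at B3LYP-D3(BJ)/def2-SVP in the gas phase is 16.1 kcal/mol above the complex of the two partners, with C4-C2 at 2.65 Å (bond order 0.05), N9-C5 at 2.49 Å (0.06).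

Where does the transition state lie? In the calculation, the transition state lies at 34% of the stretch of the path in which the bonds change. Judged by how far the bond changes have come, the transition state is early. Along the path the bonds change in one stage.

How high is it? The calculation finds a barrier in electronic energy above the complex of the two partners at B3LYP-D3(BJ)/def2-SVP in the gas phase that comes to 25.8 kcal/mol. Beside it stands a barrier in electronic energy above the complex of the two partners at ωB97M-V/def2-TZVP//B3LYP-D3(BJ)/def2-SVP in the gas phase that comes to 30.3 kcal/mol.

Where do C4 and C2, and N9 and C5, stand further along the path? On the computed path, at 50% of the stretch of the path in which the bonds change the electronic energy at B3LYP-D3(BJ)/def2-SVP in the gas phase is 21.1 kcal/mol above the complex of the two partners, with C4-C2 at 2.12 Å (bond order 0.51), N9-C5 at 1.96 Å (0.58).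

The point at 50% of that stretch is not the path's end: its energy stands 59.7 kcal/mol above the minimum at the product end of the path. The computed step has a -38.6 kcal/mol reaction energy in electronic energy between the minima at the two ends of the path at B3LYP-D3(BJ)/def2-SVP in the gas phase.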